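`CC(C)C[N+:5]([B-:7](Cl)(Cl)[CH2:1][CH:4]=[CH2:3])=[CH2:6]`

The ring of six atoms in which the bonds change runs through B7, C1, C4, C3, C6 and N5, in the reaction `CC(C)C[N+:5]([B-:7](Cl)(Cl)[CH2:1][CH:4]=[CH2:3])=[CH2:6]>>CC(C)C[N:5]([B:7](Cl)Cl)[CH2:6][CH2:3][CH:4]=[CH2:1]`. As drawn, from left to right, this step is a transfer of the allyl group from boron to the imine carbon within the adduct of an allylborane with an imine, over a ring of six, giving an aminoborane. In the reactant, B7 carries two chlorine atoms and a formal negative charge, and it is bonded to C1 and to N5. N5 carries a formal positive charge and an isobutyl group, and it is joined to C6 by a double bond. C1 is a methylene carbon attached to C4, and C4 is joined to the terminal carbon C3 by a double bond. Reading across the arrow, C3-C6 forms and C1-B7 breaks. C4-C1 rises to a double bond, and C3-C4 and N5-C6 each drop to a single bond. Both formal charges are gone from the product, in which B7 keeps its two chlorine atoms and its bond to N5. At the saddle point the six atoms lie roughly as in the boat form of cyclohexane, not as in its chair form.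

One saddle point can be quoted as several barriers, all of them correct. How high does it stand above the reactant in the reference setting? How far does that figure move when the same structures are evaluated by other methods? What does a surrounding continuum do to it? Unless the sentence names something else, read every energy as electronic energy at ωB97M-V/def2-TZVP on geometries from B3LYP-D3(BJ)/def2-SVP in the gas phase and every barrier as measured from the reactant at its lowest located minimum. For this saddle point the calculation arrives at a barrier that comes to 18.7 kcal/mol above the reactant at its lowest located minimum, in electronic energy at ωB97M-V/def2-TZVP//B3LYP-D3(BJ)/def2-SVP in the gas phase.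

Other methods come next, applied to structures that stay untouched. Level after level on the same structures (the saddle point and the minima on both sides, from B3LYP-D3(BJ)/def2-SVP), the barrier in electronic energy above the reactant at its lowest located minimum in the gas phase reads 14.3 kcal/mol at B3LYP-D3(BJ)/def2-SVP, 15.2 kcal/mol at B3LYP/6-31G(d), 15.5 kcal/mol at B3LYP-D3(BJ)/def2-TZVP, 17.8 kcal/mol at M06-2X/def2-TZVP and 18.7 kcal/mol at ωB97M-V/def2-TZVP. Three of these readings also have a shift against the level that supplied the geometries. To begin with, set against B3LYP-D3(BJ)/def2-SVP, B3LYP/6-31G(d)//B3LYP-D3(BJ)/def2-SVP moves the barrier, counted from the reactant at its lowest located minimum, by 0.9 kcal/mol: the two values count as about the same; both barriers are in electronic energy in the gas phase. Next, set against B3LYP-D3(BJ)/def2-SVP, B3LYP-D3(BJ)/def2-TZVP//B3LYP-D3(BJ)/def2-SVP raises the barrier, counted from the reactant at its lowest located minimum, by 1.2 kcal/mol; both barriers are in electronic energy in the gas phase. In the same way, set against B3LYP-D3(BJ)/def2-SVP, M06-2X/def2-TZVP//B3LYP-D3(BJ)/def2-SVP raises the barrier, counted from the reactant at its lowest located minimum, by 3.5 kcal/mol; both barriers are in electronic energy in the gas phase.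

The medium is the last thing varied here, and it enters through four continuum treatments: two models for each of two solvents. In the first solvent, the barrier, counted from the reactant at its lowest located minimum, rises by 3.2 kcal/mol on the way from the gas phase into a conductor-like polarizable continuum model of acetonitrile, at B3LYP-D3(BJ)/def2-SVP, in electronic energy. With the second model of that solvent, the barrier, counted from the reactant at its lowest located minimum, rises by 2.8 kcal/mol on the way from the gas phase into the SMD (solvation model based on density) continuum model of acetonitrile, at B3LYP-D3(BJ)/def2-SVP, in electronic energy. In the second solvent, the barrier, counted from the reactant at its lowest located minimum, rises by 1.8 kcal/mol on the way from the gas phase into a conductor-like polarizable continuum model of toluene, at B3LYP-D3(BJ)/def2-SVP, in electronic energy. With its second model, the barrier, counted from the reactant at its lowest located minimum, rises by 1.1 kcal/mol on the way from the gas phase into the SMD (solvation model based on density) continuum model of toluene, at B3LYP-D3(BJ)/def2-SVP, in electronic energy.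

Where does the step lead? The path shows a -22.4 kcal/mol reaction energy between the minima at the two ends of the path, in electronic energy at B3LYP-D3(BJ)/def2-SVP in the gas phase. The step has a -22.0 kcal/mol reaction energy between the minima at the two ends of the path, in electronic energy at ωB97M-V/def2-TZVP//B3LYP-D3(BJ)/def2-SVP in the gas phase.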